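Question: for the step `C[C:7]1(C)[S:3][CH:6]=[CH:2][CH:8]=[C:4]1c1ccc(C#N)cc1>>C[C:7](C)=[C:4](c1ccc(C#N)cc1)/[CH:8]=[CH:2]\[CH:6]=[S:3]`, which bonds change, where on the path does the transition state lie, and how high is the barrier?

Answer: C7 is a saturated ring carbon. It carries two methyl groups and is bonded to S3 and to C4. C4 carries an aryl ring with a cyano group on it and is joined to C8 by a double bond. On the other side of S3 sits C6, which bears one hydrogen and is joined to C2 by a double bond. C2 and C8 are linked by a single bond, and each bears one hydrogen. The ring has six atoms, one of them sulfur.

The step drawn here, read from left to right, is a six-electron ring opening of a 2H-thiopyran, in which the bond from sulfur to the saturated ring carbon breaks, to an open-chain thiocarbonyl compound with a cis middle double bond.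

As drawn, S3-C7 breaks. S3-C6 rises to a double bond, C7-C4 rises to a double bond and C8-C2 rises to a double bond. C4-C8 drops to a single bond, and C2-C6 drops to a single bond.

From these structures one would expect the new carbon-sulfur double bond to be weak and reluctant to form. The forecaster reasoned that the open form should therefore sit above the ring. The forecaster concluded that the transition state would resemble the open product, with S3-C7 largely stretched and the bond alternation already shifted toward that product. The forecaster judged the barrier by weighing a weak carbon-sulfur bond being broken against a poor thiocarbonyl being made. The forecaster assumed that a concerted process of this kind would pass through a single saddle point with no intermediate or shoulder. It expected the bonds to change in one stage.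

Energies are given in electronic energy at B3LYP-D3(BJ)/def2-SVP in the gas phase, unless something else is named, and a barrier is counted from the minimum at the reactant end of the path. The bond orders are of Wiberg's kind, in the IAO basis and the charges are IAO charges.

The bond to read along the path is S3-C7. At 4% of the stretch of the path in which the bonds change the electronic energy at B3LYP-D3(BJ)/def2-SVP in the gas phase is 8.0 kcal/mol above the minimum at the reactant end of the path, with S3-C7 at 2.00 Å (bond order 0.88).

Where does the transition state lie? The transition state lies at 64% of the stretch of the path in which the bonds change. The blind forecast that the transition state would be late holds: judged by how far the bond change has come at the transition state, 73% (under 40% early, over 60% late), the transition state is late; the per cent of the stretch says where it lies on the way, which is another measure.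

How high is the climb? The calculation gives a barrier in electronic energy above the minimum at the reactant end of the path at ωB97M-V/def2-TZVP//B3LYP-D3(BJ)/def2-SVP in the gas phase that comes to 30.7 kcal/mol. Beside it stands a barrier in electronic energy above the minimum at the reactant end of the path at B3LYP-D3(BJ)/def2-SVP in the gas phase that comes to 22.6 kcal/mol. The blind forecast of 27.0 kcal/mol for the barrier in electronic energy above the minimum at the reactant end of the path at B3LYP-D3(BJ)/def2-SVP in the gas phase was 4.4 kcal/mol too high.

On the shape of the path, the blind forecast that the path would run in one stage holds: along the path the bonds change in one stage.

Beyond the saddle point, the bond to read is again S3-C7. At 75% of the stretch of the path in which the bonds change the electronic energy at B3LYP-D3(BJ)/def2-SVP in the gas phase is 22.3 kcal/mol above the minimum at the reactant end of the path, with S3-C7 at 2.77 Å (bond order 0.17). At 75% of that stretch the path is not yet at its end: the energy there lies 3.5 kcal/mol above the minimum at the product end of the path. The step has a reaction energy of 18.8 kcal/mol in electronic energy between the minima at the two ends of the path at B3LYP-D3(BJ)/def2-SVP in the gas phase.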